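Notes to self, reading the structures as drawn: `C[C@:8]1(Cl)[CH:2]=[CH:5][C:7]1=O>>C/[C:8](Cl)=[CH:2]\[CH:5]=[C:7]=O`.

On the left, C8 is a ring carbon that carries a methyl group and a chlorine, and it is drawn as a stereocentre. The carbonyl carbon C7 stands right next to it. The other ring neighbour of C8 is C2, C2 and C5 are the two carbons of the ring double bond, and C5 links back to C7, so the ring is made of four carbons. On the right, C8 still carries the methyl group and the chlorine, C7 still carries its oxygen, and the four carbons form an open chain.

The step drawn here, read from left to right, is an electrocyclic ring opening of a cyclobutenone to a vinylketene.

As drawn, C7-C8 breaks. C2-C8 rises to a double bond, C5-C2 drops to a single bond, and C7-C5 rises to a double bond.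

The saddle point of this step and the minima on both sides were optimised at B3LYP-D3(BJ)/def2-SVP in the gas phase, which makes that the geometry's own level. Each other level here is a single point on those same structures.

What is open: how far does the barrier differ from level to level, and with what sign at each one? How high is the barrier at each level? And what does each level give for the product against the reactant?

Unless something else is named, barriers are counted from the reactant at its lowest located minimum and given in electronic energy, in the gas phase, at B3LYP-D3(BJ)/def2-SVP. The differences come before the barriers.

To begin, in electronic energy in the gas phase, the change from B3LYP-D3(BJ)/def2-SVP to B3LYP/6-31G(d)//B3LYP-D3(BJ)/def2-SVP moves the barrier, counted from the reactant at its lowest located minimum, by 0.3 kcal/mol: the two values count as about the same. Then, in electronic energy in the gas phase, the change from B3LYP-D3(BJ)/def2-SVP to PBE0-D3(BJ)/def2-TZVP//B3LYP-D3(BJ)/def2-SVP raises the barrier, counted from the reactant at its lowest located minimum, by 1.1 kcal/mol. And at the end of the row, in electronic energy in the gas phase, the change from B3LYP-D3(BJ)/def2-SVP to ωB97M-V/def2-TZVP//B3LYP-D3(BJ)/def2-SVP raises the barrier, counted from the reactant at its lowest located minimum, by 3.4 kcal/mol.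

Now the heights themselves, for the step that breaks C7-C8, in the same order of levels behind the geometry's own. In the calculation, keeping the structures of the saddle point and of the minima on both sides as B3LYP-D3(BJ)/def2-SVP gave them, the barrier in electronic energy above the reactant at its lowest located minimum in the gas phase is 25.4 kcal/mol at B3LYP-D3(BJ)/def2-SVP, 25.7 kcal/mol at B3LYP/6-31G(d), 26.5 kcal/mol at PBE0-D3(BJ)/def2-TZVP and 28.8 kcal/mol at ωB97M-V/def2-TZVP.

Now the other end of the path, the product against the reactant, level by level in that same order. The calculation puts the step from `C[C@]1(Cl)C=CC1=O` to `C/C(Cl)=C\C=C=O` at a -6.3 kcal/mol reaction energy at B3LYP-D3(BJ)/def2-SVP in the gas phase, in electronic energy, between the reactant and the product, each at its lowest located minimum. Next comes a -5.2 kcal/mol reaction energy at B3LYP/6-31G(d)//B3LYP-D3(BJ)/def2-SVP in the gas phase, in electronic energy, between the reactant and the product, each at its lowest located minimum. After it stands a -4.0 kcal/mol reaction energy at PBE0-D3(BJ)/def2-TZVP//B3LYP-D3(BJ)/def2-SVP in the gas phase, in electronic energy, between the reactant and the product, each at its lowest located minimum. The row closes with a -3.2 kcal/mol reaction energy at ωB97M-V/def2-TZVP//B3LYP-D3(BJ)/def2-SVP in the gas phase, in electronic energy, between the reactant and the product, each at its lowest located minimum.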